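How does one group on the alkyne partner change the addition of `C#[N+][CH2-]` to a terminal alkyne?

The single change is the group on the methylene carbon of the alkyne: a 4-methylphenyl group in `C#CCc1ccc(C)cc1`, a dimethoxymethyl group in `C#CCC(OC)OC`. The 4-methylphenyl member reacts as drawn in `[CH:7]#[N+:8][CH2-:5].Cc1ccc(C[C:3]#[CH:9])cc1>>Cc1ccc(C[C:3]2=[CH:9][CH:7]=[N:8][CH2:5]2)cc1`, the dimethoxymethyl member as drawn in `[CH:7]#[N+:8][CH2-:5].COC(C[C:3]#[CH:9])OC>>COC(C[C:3]1=[CH:9][CH:7]=[N:8][CH2:5]1)OC`. In each, two bonds form, C7-C9 and C5-C3, and the triple bonds C9-C3 and C7-N8 are drawn as double bonds in the product. Each product holds a five-membered ring with one nitrogen atom. The methylene carbon is bonded to C3, an atom that gains a bond, and the varied group hangs on that methylene carbon, with one atom between it and C3.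

Does a group in this position alter the barrier? Does it alter how far each new bond has come at the transition state, or where the step ends?

For the energies that come next, unless something else is named, an energy here is an electronic energy at ωB97M-V/def2-TZVP on geometries from B3LYP-D3(BJ)/def2-SVP in the gas phase, and a barrier is counted from the complex of the two partners. For this pair, from the dimethoxymethyl member to the 4-methylphenyl member the barrier in electronic energy above the complex of the two partners at ωB97M-V/def2-TZVP//B3LYP-D3(BJ)/def2-SVP in the gas phase goes down by 1.2 kcal/mol, from 14.7 kcal/mol to 13.5 kcal/mol.

Now the two transition states. Bond orders are Wiberg bond orders in the IAO basis and charges are IAO charges, at B3LYP-D3(BJ)/def2-SVP. The group hangs on the carbon beside C3. The new bond at C3 is C5-C3, and the new bond at C9 is C7-C9. Has either of them come further at the saddle point? C5-C3 and C7-C9 are about equally far along at the transition state of the 4-methylphenyl member, and at the transition state of the dimethoxymethyl member, C5-C3 and C7-C9 are about equally far along.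

Where on the path does this point lie? The transition state is early in both members. Set side by side, the two members are about the same in the mean share of their change in bond order that the two forming bonds have made, the charge on C7, the charge on C5, the charge on C9, the charge on C3 and the synchronicity, all at the transition state.

Where does each step end? The reaction energy in electronic energy between the minima at the two ends of the path at ωB97M-V/def2-TZVP//B3LYP-D3(BJ)/def2-SVP in the gas phase for the dimethoxymethyl member, -90.7 kcal/mol, and that for the 4-methylphenyl member, -91.4 kcal/mol, are about the same.

A second pair of barriers remains for the reader to set beside the first. The 4-methylphenyl member has a barrier of 11.8 kcal/mol in electronic energy above the complex of the two partners at B3LYP-D3(BJ)/def2-SVP in the gas phase for the 4-methylphenyl member. The dimethoxymethyl member has a barrier of 14.3 kcal/mol in electronic energy above the complex of the two partners at B3LYP-D3(BJ)/def2-SVP in the gas phase for the dimethoxymethyl member.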